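`C/[N:5]=[N+:8](\C)[N-:7]c1ccc(F)cc1.C[C:2]#[CH:3]`

Let us look first at what sits on the reacting atoms. N5 carries a methyl group, the middle nitrogen N8 carries a methyl group and the formal positive charge, and N7 carries the formal negative charge and a fluorophenyl ring. On the alkyne, C2 bears a methyl group and C3 bears a hydrogen. We write the step on the board as `C/[N:5]=[N+:8](\C)[N-:7]c1ccc(F)cc1.C[C:2]#[CH:3]>>C[N:5]1[N:8](C)[N:7](c2ccc(F)cc2)[C:2](C)=[CH:3]1`. The step drawn here, read from left to right, is a 1,3-dipolar cycloaddition of an azimine to an alkyne. Reading across the arrow, two bonds form, N5-C3 and N7-C2, and N5-N8 drops to a single bond. The triple bond of the alkyne ends as the double bond of the product, a five-membered ring with three nitrogens in a row.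

How high should the climb be from these structures? The forecaster reasoned that the alkyne is unactivated and that its orbital match with the dipole should be only moderate. The forecaster pictured the dipole as a high-energy species with two strongly nucleophilic end nitrogens. The forecaster judged that the small methyl on C2 would leave that carbon open to the aryl-bearing N7. For the overall energy, the forecaster reasoned that two pi bonds would be traded for two nitrogen-carbon single bonds, and it thought the loss of charge separation would help. The forecaster expected a cost from the two adjacent nitrogen-nitrogen single bonds and their lone pair repulsion. It concluded that the balance should still release energy.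

Now we turn to the calculation. Unless something else is named, an energy here is an electronic energy at ωB97M-V/def2-TZVP on geometries from B3LYP-D3(BJ)/def2-SVP in the gas phase, and a barrier is counted from the separated molecules. For this saddle point we write down a barrier of 15.6 kcal/mol in electronic energy above the separated molecules at ωB97M-V/def2-TZVP//B3LYP-D3(BJ)/def2-SVP in the gas phase. The blind forecast of 17.0 kcal/mol for the barrier in electronic energy above the separated molecules at ωB97M-V/def2-TZVP//B3LYP-D3(BJ)/def2-SVP in the gas phase lies 1.4 kcal/mol over the calculated value and counts as a hit.

Next we keep the geometries and change the level. The barrier in electronic energy above the separated molecules in the gas phase, always with the saddle point and the minima on both sides as optimised at B3LYP-D3(BJ)/def2-SVP, comes to 11.0 kcal/mol at B3LYP-D3(BJ)/def2-SVP, 10.1 kcal/mol at B3LYP-D3(BJ)/6-31G(d), 12.0 kcal/mol at M06-2X/6-31G(d), 13.5 kcal/mol at PBE0-D3(BJ)/def2-TZVP and 15.6 kcal/mol at ωB97M-V/def2-TZVP. We can also read the shifts one at a time. In electronic energy in the gas phase, the change from B3LYP-D3(BJ)/def2-SVP to B3LYP-D3(BJ)/6-31G(d)//B3LYP-D3(BJ)/def2-SVP moves the barrier, counted from the separated molecules, by 0.9 kcal/mol, which counts as about the same. In electronic energy in the gas phase, the change from B3LYP-D3(BJ)/def2-SVP to PBE0-D3(BJ)/def2-TZVP//B3LYP-D3(BJ)/def2-SVP raises the barrier, counted from the separated molecules, by 2.5 kcal/mol.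

Where does the step lead? The path ends at a reaction energy of -49.1 kcal/mol in electronic energy between the minima at the two ends of the path at ωB97M-V/def2-TZVP//B3LYP-D3(BJ)/def2-SVP in the gas phase. The same two minima also give a reaction energy of -46.6 kcal/mol in electronic energy between the minima at the two ends of the path at B3LYP-D3(BJ)/def2-SVP in the gas phase. The separate molecules give a reaction energy of -64.0 kcal/mol in electronic energy between the separate, relaxed molecules of the two sides at ωB97M-V/def2-TZVP//B3LYP-D3(BJ)/def2-SVP in the gas phase. The blind forecast of -48.0 kcal/mol for the reaction energy in electronic energy between the separate, relaxed molecules of the two sides at ωB97M-V/def2-TZVP//B3LYP-D3(BJ)/def2-SVP in the gas phase lies 16.0 kcal/mol over the calculated value.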